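At the reactant end of the path, before any bond has started to change, there is a single molecule: a benzene ring that carries two substituents. The reaction as drawn is `CC(C)(C)c1ccc[c:9]([N+:1]#[C-:4])c1>>CC(C)(C)c1ccc[c:9]([C:4]#[N:1])c1`. The step drawn here, read from left to right, is a rearrangement of an isocyanide to a nitrile.

The reactant, `CC(C)(C)c1ccc[c:9]([N+:1]#[C-:4])c1`, has its isocyano group on the ring carbon C9. That group is attached to the ring through nitrogen: C9 is bonded to N1, N1 carries a formal positive charge, and N1 is triply bonded to the terminal carbon C4, which carries a formal negative charge. C4 has no other neighbour. The product, `CC(C)(C)c1ccc[c:9]([C:4]#[N:1])c1`, holds the same two atoms in the opposite order: C9 is bonded to C4, C4 is triply bonded to N1, and N1 is the terminal atom. Neither atom carries a formal charge in this structure. The cyano group stands on the ring position that the isocyano group held.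

Two bonds change in this step, and both involve the ring carbon C9. C9-C4 forms. C9-N1 breaks. The nitrogen and the carbon of the group stay bonded to each other, with a triple bond drawn in both structures, and reactant and product are isomers made of the same atoms.

The surroundings of the reacting atoms can also be read from the drawing. The two ring neighbours of C9 each carry a hydrogen, and neither bears a substituent. The second substituent of the ring is a tert-butyl group, a quaternary carbon with three methyl groups. It stands meta to C9, with one hydrogen-bearing ring carbon between its point of attachment and C9 on the short way round the six-membered ring, and three on the long way. N1 and C4 carry no groups at all beyond each other and C9. In the step, C9 exchanges N1 for C4 as its bonding partner, and the rest of the molecule stands as drawn on both sides.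

Energies are electronic, at B3LYP-D3(BJ)/def2-SVP in the gas phase, counted from the minimum at the reactant end of the path; how far a bond has come means the share made of its change in Wiberg bond order between the path's two ends. 42.1 kcal/mol is the barrier, -19.2 kcal/mol the reaction energy. The saddle point in numbers: C9-C4 1.64 Å (bond order 0.69) and C9-N1 1.79 Å (bond order 0.44). The 195 steps of its class, computed alike, have a median of 61% for how far the two forming and breaking bonds have come at the saddle point, and eight of ten lie between 53% and 62%; here it is 61% on the mean: this step lies at that median. Three classes computed alike, in the order of their median reaction energies, each with that median and with the median of how far the bonds have come at its saddle points: 1,461 steps of the kind a 1,3-dipolar cycloaddition of a nitrile oxide to an alkene: -34.6 kcal/mol, 26%; this step's own class, 195 steps: -19.3 kcal/mol, 61%; 632 steps of the kind an electrocyclic ring opening of a cyclobutenone to a vinylketene: -1.5 kcal/mol, 59%. On a next step of this step's class allow for 8 points to either side of the class's median: eight of ten or more of its steps lie within that. At the more reliable ωB97M-V/def2-TZVP the median reaction energy for the 1,3-dipolar cycloaddition of a nitrile oxide to an alkene would be about -45 kcal/mol in place of -34.6 kcal/mol.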